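Student: What has to happen to the bonds in `COC(=O)C[CH2:4][C:5](=[O:6])[N-:9][N+:2](C)(C)C>>COC(=O)C[CH2:4][N:9]=[C:5]=[O:6].C[N:2](C)C`?

Tutor: Three bonds are drawn as changing: C4-N9 forms, C4-C5 breaks and N9-N2 breaks. As drawn, from left to right, this step is a Curtius-type rearrangement of an N-acyl aminimide, the carbon group passing from the acyl carbon to nitrogen as the tertiary amine leaves.

Take the molecules in turn. The reactant `COC(=O)C[CH2:4][C:5](=[O:6])[N-:9][N+:2](C)(C)C` is overall neutral and carries two formal charges on bonded atoms: N9 bears the negative charge and N2 the positive charge. N2 holds three methyl groups besides N9. C5 is the acyl carbon, with a double bond to O6 and single bonds to C4 and N9. C4 is a methylene carbon, and one further methylene group links it to the carbonyl carbon of a methyl ester.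

On the product side stands the isocyanate `COC(=O)C[CH2:4][N:9]=[C:5]=[O:6]`, where N9 is bonded to C4 and C5-N9 rises to a double bond. C5 now has two neighbours, N9 and O6, with a double bond to each. The other product is trimethylamine, `C[N:2](C)C`, with N2 neutral and bonded to its three methyl groups. Neither product carries a formal charge.

Each barrier stands above the reactant at its lowest located minimum; a solvent model enters by single points alone, on the geometries optimised in the gas phase; barriers are told in electronic energy, at B3LYP-D3(BJ)/def2-SVP. In a conductor-like polarizable continuum model of acetonitrile this step's barrier is 40.9 kcal/mol; in the SMD (solvation model based on density) continuum model of acetonitrile it is 40.3 kcal/mol, a shift of -0.6 kcal/mol with the change of model. With 33 steps of this class counted, the median shift of the barrier is -0.3 kcal/mol; eight of ten lie between -0.4 kcal/mol and -0.1 kcal/mol; this step, itself counted, lies below that span. For a further step that belongs to this class, take 0.3 kcal/mol off the value in the conductor-like model of acetonitrile, and the result estimates that step's barrier in the SMD model of acetonitrile, plus or minus 0.2 kcal/mol, the span's greatest distance from the median; such a margin leaves each model's own error aside; more than half of the median shift is margin here (0.2 kcal/mol of 0.3 kcal/mol): the direction carries to a further step, the size much less so. This step's barrier by the rule is 40.9 kcal/mol less 0.3 kcal/mol, which is 40.6 kcal/mol, while the SMD model of acetonitrile gives 40.3 kcal/mol, and that leaves 0.3 kcal/mol, outside the margin; without the 0.3 kcal/mol of the rule the gap is 0.6 kcal/mol.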